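The step as drawn is `o1c2c([c:2](ccc2c(C)cc1=O)[O-:8])/C(C)=N\Nc1c(OC)cccc1.C=C[CH2:6][Br:3]>>N(=C(\C)c1[c:2]([O:8][CH2:6]C=C)ccc2c(C)cc(=O)oc21)/Nc1c(cccc1)OC.[Br-:3]`. In the substrate, O8 carries the formal negative charge and sits on the ring carbon C2. The ring atom next to C2 bears a carbon with a methyl group and a double bond to nitrogen, and that same ring atom is also bonded to the fusion carbon carrying the ring oxygen. In the allyl bromide, C6 is a methylene group bonded to Br3 and to a vinyl group. Between the two sides of the equation, O8-C6 forms and C6-Br3 breaks, and the bromine appears as bromide. What happens here is a displacement of halide from an alkyl halide by an aryloxide. How high is the barrier of this step, and is one figure enough to state it? Which kind of energy is meant, and from where is it counted?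

For the first figure, the zero is the separated molecules, in gas-phase electronic energy, where nothing else is named. The neural network potential OrbMol v2 gave the geometries and energies. The saddle point stands at a barrier of 5.5 kcal/mol, in electronic energy, above the isolated molecules. The path was followed from one initial conformer.

The next kind of energy to consider here is free energy, with its low modes treated after Grimme. In that treatment, the entropy of each vibration lies between that of a harmonic oscillator and that of a free rotor, closer to the rotor the softer the vibration, while zero-point energy and enthalpy stay harmonic. On this basis the saddle point stands at a barrier of 19.5 kcal/mol, in free energy (1 atm, 298 K, Grimme's treatment of low modes), above the separate molecules. On the scale of free energy, the barrier counted from the separate molecules is 14.0 kcal/mol higher than in electronic energy.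

From where is the barrier counted? Two partners allow a second answer to that question. The same saddle point also carries a barrier of 17.8 kcal/mol, in electronic energy, above the partners' complex. The electronic barrier is 12.3 kcal/mol higher from the complex of the two partners than from the separated molecules. The corresponding figure in free energy is a barrier of 18.9 kcal/mol, in free energy, above the partners' complex. The potential stands in for ωB97M-V/def2-TZVPD.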